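Both paths begin from one and the same aryl crotyl ether, `C/[CH:2]=[CH:6]/[CH2:7][O:11][c:12]1[cH:3][cH:10][c:13](C#N)[cH:8][cH:1]1`, and both change the same two bonds as drawn. The ether oxygen O11 is bonded to the ring carbon C12 and to the methylene carbon C7. C7 is joined to C6, and C6 is doubly bonded to C2, which carries the methyl group. C3 is the ring carbon next to C12, and the cyano group stands on C13, across the six-membered ring from C12. In either path C3-C2 forms and O11-C7 breaks. Along with these two events, C12-O11 rises to a double bond, C7-C6 rises to a double bond, and C6-C2 drops to a single bond. The product is a cyclohexadienone that carries a butenyl side chain on C3, with a terminal vinyl group made of C6 and C7.

The six atoms O11, C12, C3, C2, C6 and C7 form the ring of the transition state in both cases. The paths go by the shape of that ring: chair and boat. C2 and C3 both become stereocentres, and the two shapes lead to two diastereomers. The chair path gives `[CH2:7]=[CH:6][C@@H:2](C)[C@@H:3]1[CH:10]=[C:13](C#N)[CH:8]=[CH:1][C:12]1=[O:11]`; the boat path gives `[CH2:7]=[CH:6][C@H:2](C)[C@@H:3]1[CH:10]=[C:13](C#N)C=C[C:12]1=[O:11]`. The drawn structures differ only in the configuration at C2.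

Three questions are open. How far has each of the two bonds come at each transition state? How evenly do the changes in bonding proceed? How high is each barrier from the common reactant?

On terms, by bond order is meant the Wiberg bond order in the IAO basis, at B3LYP-D3(BJ)/def2-SVP. The chair path is taken up at its saddle point, where O11-C7 has made 77% of its change in bond order at the chair transition state. As to the order of the two events, at the chair transition state, O11-C7 is further along than C3-C2. The analysis of all changing bonds assigns a synchronicity of 0.67 at the chair transition state.

The boat path is followed in the same way. In its saddle point O11-C7 has made 84% of its change in bond order at the boat transition state, and O11-C7 is further along than C3-C2 at the boat transition state. The corresponding index is a synchronicity of 0.61 at the boat transition state.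

The energies need a convention: unless something else is named, an energy here is an electronic energy at ωB97M-V/def2-TZVP on geometries from B3LYP-D3(BJ)/def2-SVP in the gas phase, and a barrier is counted from the reactant at its lowest located minimum. The calculation finds that from the boat path to the chair path the barrier in electronic energy above the reactant at its lowest located minimum at ωB97M-V/def2-TZVP//B3LYP-D3(BJ)/def2-SVP in the gas phase goes down by 2.7 kcal/mol, from 43.5 kcal/mol to 40.8 kcal/mol. On this basis the chair path is favoured over the boat path, of the paths computed.

What sets the two transition states apart? Part of the bonding description is common to them: the two paths are about the same in the mean share of their change in bond order that the two forming and breaking bonds have made and the share of its change in bond order that C3-C2 has made, all at the transition state. The carbon-oxygen cleavage is where a difference appears, for the share of its change in bond order that O11-C7 has made at the boat transition state, 84%, is larger than that at the chair transition state, 77%. On the evenness of the bonding changes, the synchronicity at the boat transition state, 0.61, is smaller than that at the chair transition state, 0.67. These are descriptions of the two saddle points; the calculations do not include a decomposition of the barriers into contributions, and none is offered here.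

Do the two diastereomeric dienones differ in energy relative to the ether? Computed for the relaxed products, the reaction energy in electronic energy between the separate, relaxed molecules of the two sides at ωB97M-V/def2-TZVP//B3LYP-D3(BJ)/def2-SVP in the gas phase on the boat path, 13.7 kcal/mol, and that on the chair path, 13.1 kcal/mol, are about the same.

A final point concerns the method used for the geometries themselves. Evaluated there, the barrier in electronic energy above the reactant at its lowest located minimum at B3LYP-D3(BJ)/def2-SVP in the gas phase on the boat path, 36.7 kcal/mol, is higher than that on the chair path, 34.9 kcal/mol.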